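`[H]/N=[C:8](\OC)[CH2:3][CH:6](N)[CH:9]=C`

Four atoms make up the ring in which the bonds of this step change: C3, C6, C8 and C9. A careful reader asks how these atoms are joined at each end of the reaction, and the reaction as drawn tells: `[H]/N=[C:8](\OC)[CH2:3][CH:6](N)[CH:9]=C>>N[CH:6]=[CH2:3].[H]/N=[C:8](/OC)[CH:9]=C`.

Take the reactant on its own, `[H]/N=[C:8](\OC)[CH2:3][CH:6](N)[CH:9]=C`. C8 carries the methoxy group and the doubly bonded nitrogen, and it is joined to the methylene carbon C3. C3 is joined to C6, which carries the amino group and C9, the inner carbon of the vinyl group. Now the two products. One of them, `N[CH:6]=[CH2:3]`, holds C6 and C3 with the amino group still on C6. The other, `[H]/N=[C:8](/OC)[CH:9]=C`, holds C8 with its methoxy group and its nitrogen, and C9 is now bonded to C8.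

From these drawings the list of changes can be read. The new bond C8-C9 forms, C6-C9 breaks, C3-C8 breaks, and C6-C3 rises to a double bond. The vinyl group has moved from C6 to C8, and the one molecule has come apart into two.

The drawings fix the two ends and are silent on everything between them. What has to be known? How high is the path? Where on it does the transition state lie? Does anything like an intermediate stand on the way? And do the bonds change together or one after the other?

Numbers need conventions. Barriers are counted from the minimum at the reactant end of the path; unless something else is named they are given in electronic energy, in the gas phase, at B3LYP-D3(BJ)/def2-SVP. Bond orders are Wiberg bond orders in the IAO basis.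

The place to look is the ring itself: how far C9 stands from C8 and from C6, and how far C8 stands from C3. Take a point near the start of the stretch. 2% into the stretch of the path in which the bonds change, the electronic energy at B3LYP-D3(BJ)/def2-SVP in the gas phase stands at 31.2 kcal/mol above the minimum at the reactant end of the path; C8-C9 is 2.32 Å long (bond order 0.05), C6-C9 is 1.77 Å long (0.88), C3-C8 is 1.50 Å long (0.98).

Next, the height of the summit. The calculation puts it at a barrier of 83.7 kcal/mol in electronic energy above the minimum at the reactant end of the path at B3LYP-D3(BJ)/def2-SVP in the gas phase. A sceptic asks for a second opinion, and beside that figure stands a barrier of 88.6 kcal/mol in electronic energy above the minimum at the reactant end of the path at ωB97M-V/def2-TZVP//B3LYP-D3(BJ)/def2-SVP in the gas phase.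

Where does that summit stand on the way across? The transition state lies at 38% of the stretch of the path in which the bonds change. Judged by how far the bond changes have come, the transition state is central.

Is there a resting place anywhere along the way? The path runs in two stages through a single transition state, with no minimum between them.

That leaves the question of sequence, which has to be put to the ring bond by bond. Along the path C3-C8 lags behind C8-C9, and along the path C3-C8 lags behind C6-C9.

The bond to watch next is C3-C8, at the closing edge of the stretch, along with the other two bonds of the ring. 99% into the stretch of the path in which the bonds change, the electronic energy at B3LYP-D3(BJ)/def2-SVP in the gas phase stands at 41.6 kcal/mol above the minimum at the reactant end of the path; C8-C9 is 1.49 Å long (bond order 1.01), C6-C9 is 2.77 Å long (0.01), C3-C8 is 2.24 Å long (0.14).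

The point at 99% of that stretch is not the path's end: its energy stands 31.1 kcal/mol above the minimum at the product end of the path. The calculation gives a reaction energy of 10.5 kcal/mol in electronic energy between the minima at the two ends of the path at B3LYP-D3(BJ)/def2-SVP in the gas phase.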